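Question: for the step `C[O:9][C:1](=O)[O:5][C:7]#N>>C[O:9][C:7]#N.O=[C:1]=[O:5]`, which bonds change between which atoms, and what does its barrier amount to among the steps of its class?

The central carbon C1 is a carbonyl carbon: it bears one doubly bonded oxygen that carries no label and two singly bonded oxygens, O9 and O5. O9 carries a methyl group, which makes O9 the oxygen of a methoxy group on C1. O5 bridges C1 and C7, and C7 is the carbon of a cyano group, triply bonded to nitrogen. The reactant is a carbonate with a methyl group at one end and a cyano group at the other. C7 bears no hydrogen and has two neighbours, O5 and the nitrogen. By its class are meant the steps of two public data sets, computed anew, that share its pattern of bonds formed, broken and changed in order between the same elements.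

The step splits the one reactant into two molecules. Two bonds break. C1-O9 breaks, and the methoxy oxygen leaves the carbonyl carbon. O5-C7 breaks, and the cyano carbon leaves the bridging oxygen. One bond forms: O9-C7 is the new bond. C1-O5 rises to a double bond. The reacting atoms are O9, C1, O5 and C7, and at the saddle point they form a ring of four atoms. The methyl group, the carbon-nitrogen triple bond and the unlabelled oxygen on C1 each stay with the partner they have in the reactant. In the products, O9 bears the methyl group and C7, which gives methyl cyanate, `COC#N`. C1 bears two doubly bonded oxygens, O5 and the unlabelled one, which gives carbon dioxide, `O=C=O`.

Both barriers are electronic energies in the gas phase, counted from the minimum at the reactant end of the path, on geometries from B3LYP-D3(BJ)/def2-SVP. At M06-2X/def2-TZVP this step's barrier is 59.6 kcal/mol, at ωB97M-V/def2-TZVP 56.6 kcal/mol: a move by -3.0 kcal/mol. That move has a median of -3.6 kcal/mol in its class (112 steps computed alike) and runs from -5.0 kcal/mol to -2.8 kcal/mol in eight of ten: this step lies inside that span. The barrier at M06-2X/def2-TZVP with the class's median added came within 1.4 kcal/mol of the barrier at ωB97M-V/def2-TZVP in eight of ten or more of these steps: allow for as much on a next step of the class. This step's own sum, 56.0 kcal/mol, misses its barrier at ωB97M-V/def2-TZVP by 0.6 kcal/mol: within the allowance; taken as it is, the barrier at M06-2X/def2-TZVP misses that at ωB97M-V/def2-TZVP by 3.0 kcal/mol; this step is one of the 112 steps counted.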